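`CC(=O)[N:2]=[C:8]=N.O=[CH:6]O`

Let us put both reactions on the board and read them as drawn. In each, formic acid `O=[CH:6]O` stands beside a carbodiimide. The formyl carbon C6 carries H6, a carbonyl oxygen and a hydroxyl group. The partner has a central carbon C8 between two nitrogens, and one of these is N2. In the product C6-C8 forms, N2-H6 forms, C6-H6 breaks, and N2-C8 drops to a single bond. The reacting atoms C6, H6, N2 and C8 form a ring of four atoms at the transition state.

The one change sits on N2 itself, an atom that receives a new bond. We bring the acetyl member, `CC(=O)[N:2]=[C:8]=N.O=[CH:6]O>>[H]/N=[C:8](/[NH:2]C(C)=O)[C:6](=O)O`, where N2 bears an acetyl group. Beside it we write the hydrogen member, `O=[CH:6]O.N=[C:8]=[NH:2]>>[H]/N=[C:8](/[NH2:2])[C:6](=O)O`, where N2 bears only a hydrogen. Everything else on the board is shared.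

What would one say from the drawings alone? The forecaster reasoned that an acetyl group on N2 would pull electron density out of the nitrogen into its carbonyl. It argued that C8 would thereby become a better target for C6, but that N2 would become a weaker acceptor for H6. The forecaster judged the hydrogen transfer to be the demanding part of the four-centre arrangement. It also thought that the acetyl group would have to turn aside for the incoming acid. The forecaster concluded that the weakened nitrogen would outweigh the help at C8, and that the acetyl member would therefore have the taller barrier.

Before any energy goes on the board, our convention: energies are given in electronic energy at B3LYP-D3/TZVP in the gas phase, unless something else is named, and a barrier is counted from the separate reactants, each as the data set optimised it on its own. The energies are the RGD1 data set's own, at B3LYP-D3/TZVP; the set assigned each saddle point to its reaction with a trained classifier and reports no path followed from any of them at a DFT level; bond orders and charges are ours, at B3LYP-D3(BJ)/def2-SVP on the data set's geometries. On which member it is: the blind forecast that the hydrogen member would have the lower barrier holds: the barrier in electronic energy at B3LYP-D3/TZVP in the gas phase (above the separate reactants, each as the data set optimised it on its own) for the hydrogen member, 60.2 kcal/mol, is lower than that for the acetyl member, 63.2 kcal/mol. As to the size of the separation, the blind forecast of 3.0 kcal/mol for the gap by which the hydrogen member would lie below the other, both barriers taken in electronic energy at B3LYP-D3/TZVP in the gas phase (above the separate reactants, each as the data set optimised it on its own), came out exactly right, which counts as a hit. Written from one member to the other, the barrier in electronic energy at B3LYP-D3/TZVP in the gas phase (above the separate reactants, each as the data set optimised it on its own) of the acetyl member lies 3.0 kcal/mol above that of the hydrogen member.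

Now we look at each saddle point, and for that we need a definition: the bond orders are of Wiberg's kind, in the IAO basis and the charges are IAO charges, at B3LYP-D3(BJ)/def2-SVP on the data set's geometries. The group stands on N2. We ask about N2-H6 and its companion C6-C8 in the acetyl member: at the transition state of the acetyl member, C6-C8 is less advanced than N2-H6. For the breaking bond of that member, at the transition state of the acetyl member, C6-H6 is further along than C6-C8. Turning to the hydrogen member, at the transition state of the hydrogen member, C6-C8 is less advanced than N2-H6, and at the transition state of the hydrogen member, C6-C8 is less advanced than C6-H6. Regarding where the saddle points lie, the transition state is central in both members. Setting the two side by side, the two members are about the same in the share of its change in bond order that C6-C8 has made, the share of its change in bond order that N2-H6 has made, the share of its change in bond order that C6-H6 has made, the charge on H6 and the charge on C8, all at the transition state.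

What differs is found on two atoms. At the substituted nitrogen, the charge on N2 at the transition state of the hydrogen member, -0.44 e, is more negative than that at the transition state of the acetyl member, -0.33 e. At the formyl carbon, the charge on C6 at the transition state of the hydrogen member, 0.14 e, is more negative than that at the transition state of the acetyl member, 0.17 e. The product side remains to be entered: the reaction energy in electronic energy at B3LYP-D3/TZVP in the gas phase (between the molecules of the two sides, each as the data set optimised it on its own) for the acetyl member, -30.2 kcal/mol, is lower than that for the hydrogen member, -23.3 kcal/mol.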